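What could the forecaster see, and what not? It saw the two structures and the two bonds that change, and no number of any calculation. The step as drawn is `c1nc2c(cc1)cccc2N(S(c1c[n:5]c2ccsc2c1)(=O)=O)C.O=C(NC)[CH2:2][Cl:7]>>c12cc(S(=O)(=O)N(c3cccc4cccnc34)C)c[n+:5]([CH2:2]C(=O)NC)c2ccs1.[Cl-:7]`. N5 is the ring nitrogen of the substrate, in the ring that carries the sulfonyl group, and a thiophene ring is fused to that ring. C2 is the methylene carbon of the chloroacetamide, bonded to Cl7 and to the amide carbonyl carbon. N5-C2 forms and C2-Cl7 breaks, so the right side shows a positively charged ring and a chloride ion. The drawing leaves open every energy and every length at the saddle point.

In kind, the step is a displacement of halide from an alkyl halide by a pyridine-type ring nitrogen.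

What could be argued from the structures alone? The forecaster reasoned that two neutral partners giving an ion pair should meet strong electrostatic resistance. It thought the amide carbonyl would activate C2 and lower the barrier relative to a simple alkyl chloride. It expected the amide hydrogen to lean toward the departing chlorine and help further. It expected the sulfonyl group to make N5 a weaker nucleophile. The fused thiophene should offset this only slightly. The forecaster argued that contacts between the large framework and the chloroacetamide would be partly given up at the transition state, and that this should raise the barrier. The forecaster concluded that a balance of these effects should fix one figure for the barrier. The forecaster expected a late transition state, with C2-Cl7 stretched beyond its normal length and N5-C2 longer than in the product but well developed.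

The first thing to establish is the height of the barrier, and what kind of number answers that.

The source of both geometries and energies is OrbMol v2 (a neural network potential).

Barriers start from the complex of the two partners, in gas-phase electronic energy, unless noted.

How high is it, then? The computation yields a barrier that comes to 31.5 kcal/mol. The blind guess of 26.0 kcal/mol for the barrier lies 5.5 kcal/mol under the calculated value. The path started from one starting conformer.

Next come the two bonds, and a definition has to stand before them. Bond orders (Wiberg) and charges stem from GFN2-xTB.

Take the breaking bond. The reactant has C2-Cl7 measuring 1.79 Å at the reactant end of the path. The saddle point carries C2-Cl7 with a bond order of 0.48 in the transition structure, and it shows C2-Cl7 of length 2.35 Å at the saddle. The forecast of 2.35 Å for C2-Cl7 is exactly the calculated value.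

What of the forming bond? The product has N5-C2 at 1.47 Å in the path's last minimum. The optimised transition state carries N5-C2 with a bond order of 0.38 at the transition state, and it shows an N5-C2 distance of 1.96 Å in the transition structure. The guess of 1.98 Å for N5-C2 is 0.02 Å longer than the calculated value. The potential approximates ωB97M-V with def2-TZVPD.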